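Which bonds change in `N#C[C:8]#[N+:3][O-:4].CC[C:6]#[C:5]C(=O)OC>>CC[c:6]1[o:4][n:3][c:8](C#N)[c:5]1C(=O)OC`, how is its barrier corrected, and what margin belongs to a further reaction of its class?

The ring of atoms in which the bonds change is made up of C8, N3, O4, C6 and C5: at the saddle point these five reacting atoms form a ring. As drawn, from left to right, this step is a 1,3-dipolar cycloaddition of a nitrile oxide to an alkyne.

The nitrile oxide `N#C[C:8]#[N+:3][O-:4]` supplies three of the five atoms. Its chain runs C8, N3, O4: C8 is joined to N3 by a triple bond, N3 carries the positive formal charge, and O4, bonded to N3 alone, carries the negative one. Beyond the reacting atoms, C8 bears a cyano group, whose own triple bond stands as drawn on both sides of the reaction. The alkyne `CC[C:6]#[C:5]C(=O)OC` supplies the other two atoms, C5 and C6, joined by a triple bond. Neither of them carries hydrogen. C5 bears a methyl ester group through its carbonyl carbon, and C6 bears an ethyl group through its methylene end, so the two ends of the alkyne differ and the reaction as drawn has one pairing of ends.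

C8 meets C5, the carbon with the ester group, and C8-C5 forms. O4 meets C6, the carbon with the ethyl group, and O4-C6 forms. Two bonds form, and every atom of both molecules stands in the product. C8-N3 and C5-C6, each triple as drawn in the reactants, are drawn as bonds of the new ring. The product `CC[c:6]1[o:4][n:3][c:8](C#N)[c:5]1C(=O)OC` is an isoxazole with no formal charges: its ring is closed by the two new bonds, O4 now bears C6 as well as N3, and C8, C5 and C6 carry the cyano, ester and ethyl groups.

Counted from the separated molecules; in this class two molecules meet at the saddle point; all at B3LYP-D3(BJ)/def2-SVP, geometries and harmonic frequencies too, as ideal gases at 298.15 K and 1 atm each. A Gibbs free energy of activation adds to the electronic barrier the changes in zero-point energy, thermal enthalpy and, times minus the temperature, entropy. 9.0 kcal/mol in electronic energy, 19.3 kcal/mol in free energy: a correction of +10.3 kcal/mol. Two molecules become one unit at the saddle point, so free motion turns into vibration: the entropy term alone comes to +10.7 kcal/mol. In the 118 reactions counted for this class the median correction is +13.4 kcal/mol, four in five from +11.8 kcal/mol to +15.2 kcal/mol; here it lies under that range. What to try on a further reaction of the class: add 13.4 kcal/mol, allow a margin of 1.8 kcal/mol; at least four cases in five stayed inside that. 9.0 kcal/mol plus 13.4 kcal/mol makes 22.4 kcal/mol; computed: 19.3 kcal/mol; the gap, 3.1 kcal/mol, lies outside the margin.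

How often such an estimate holds was counted on some computed cases of the class; for further cases it may hold less often.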